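`C/[N+:2]([CH2-:7])=[CH:6]\C#N.COC[CH:4]=[CH2:1]`

A cyano group on C6, a methyl group on N2 and a methoxymethyl group on C4 are the substituents at or beside the reacting atoms of `C/[N+:2]([CH2-:7])=[CH:6]\C#N.COC[CH:4]=[CH2:1]>>COC[C@@H:4]1[CH2:7][N:2](C)[C@H:6](C#N)[CH2:1]1`. As drawn, from left to right, this step is a 1,3-dipolar cycloaddition of an azomethine ylide to an alkene. The ylide `[CH2-:7]/[N+:2](C)=[CH:6]/C#N` is a neutral molecule with separated formal charges: N2 carries the positive charge, C7 is a methylene carbon with the negative charge, and C6 is joined to N2 by a double bond. The atoms C7, N2 and C6 make up the three-atom unit that reacts. C6 bears one hydrogen and the cyano group; C7 bears two hydrogens. The alkene `[CH2:1]=[CH:4]COC` is an ether with a terminal double bond: C1 is an unsubstituted methylene end, and C4 bears one hydrogen and the methoxymethyl group, in which a methylene carbon stands between C4 and the ether oxygen. The cyano group and the ether group take part in none of the bond changes. Two carbon-carbon bonds form: C6-C1 joins the cyano-bearing end of the three-atom unit to the methylene end of the alkene, and C7-C4 joins the methylene end of that unit to the substituted alkene carbon. C1-C4 and N2-C6 each drop to a single bond. The product `COC[C@H:4]1[CH2:1][C@@H:6](C#N)[N:2](C)[CH2:7]1` has a new saturated five-membered ring holding one nitrogen, and no atom in it carries a formal charge. C4 and C6 are drawn there as stereocentres. The transition state of this step has the endo shape. Both barriers are electronic energies in the gas phase, counted from the complex of the two partners, on geometries from B3LYP-D3(BJ)/def2-SVP. Counted from the separated molecules this step's barrier at M06-2X/def2-TZVP is 1.6 kcal/mol: the two first bind to a complex 4.9 kcal/mol below them, and it is from that complex that the climb to the saddle point starts; so the barriers here count from it. From M06-2X/def2-TZVP to ωB97M-V/def2-TZVP this step's barrier goes from 6.5 kcal/mol to 6.4 kcal/mol: by -0.1 kcal/mol. The 308 steps of its class computed alike show -0.3 kcal/mol in the median for that change, eight of ten between -0.6 kcal/mol and +0.2 kcal/mol: this step lies inside that span. The class's median move, -0.3 kcal/mol, is small: what counts on a next step of this class computed alike is the allowance: the barrier at M06-2X/def2-TZVP with the median added came within 0.5 kcal/mol of the barrier at ωB97M-V/def2-TZVP in eight of ten or more of these steps. On this step itself 6.5 kcal/mol with the median added gives 6.2 kcal/mol, 0.2 kcal/mol from the 6.4 kcal/mol at ωB97M-V/def2-TZVP: within that allowance; with nothing added the two barriers lie 0.1 kcal/mol apart; this step is itself among the 308 steps counted.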